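Start with what you can read off the drawing, `CC(C)[C:3]1=[CH:2][C@H:8]2[N:5]=[N:11][C@:1]1(C)[N:10]=[N:4]2>>CC(C)[c:3]1[c:1](C)[n:11][n:5][cH:8][cH:2]1.[N:4]#[N:10]`: C1 carries a methyl group, C8 carries a hydrogen, and C3, bonded to C1, carries the isopropyl group. The step drawn here, read from left to right, is a retro-Diels-Alder loss of dinitrogen from the bicyclic adduct of an azine and an alkyne. What is the reactant, then? It is a bicycle with C1 and C8 as its bridgeheads, and three bridges of two atoms join them: the carbon-carbon double bond C3-C2, with a hydrogen on C2, and the two nitrogen-nitrogen double bonds N5-N11 and N10-N4. Which bonds must go? C1-N10 breaks and N4-C8 breaks, and the N10-N4 bridge leaves as dinitrogen, its double bond rising to a triple bond. And what do you have left? The other two bridges and the bridgeheads now make up one new six-membered ring of four carbons and two nitrogens, in which C1 bears the methyl group and C8 its hydrogen. Look at the ring bonds at the bridgeheads: C1-N11, C1-C3, C8-N5 and C8-C2, drawn single in the bicycle, gain double-bond character. N5-N11 and C3-C2, drawn double in the bicycle, give up double-bond character. In this class one molecule passes through the saddle point; its barriers here are measured from the reactant at its lowest located minimum, at B3LYP-D3(BJ)/def2-SVP, on that level's own geometries and harmonic frequencies, the gas ideal at 1 atm, 298.15 K. The Gibbs free energy of activation is the electronic barrier plus the changes in zero-point energy and thermal enthalpy, plus the entropy term, which is minus the temperature times the change in entropy. -0.7 kcal/mol: that is the correction of this step, whose barrier is 1.0 kcal/mol in electronic energy and 0.3 kcal/mol in free energy. 53 of this class's steps give a median correction of -0.8 kcal/mol; their middle four fifths span -1.0 kcal/mol to -0.7 kcal/mol; the step told here lies at the upper end of that range. Take 0.8 kcal/mol off a further step's electronic barrier to estimate its barrier in free energy; of the class's counted steps at least four in five lay within the margin, 0.2 kcal/mol. The rule's answer for this step is 0.2 kcal/mol, the calculated barrier 0.3 kcal/mol; they part by 0.1 kcal/mol: inside the margin.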